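The first thought on seeing the structures concerns what kind of step they draw: `C1(C)(C[CH:1]=[C:4]([C@@]2([C@@H]1C=O)COC([C@@]13C(=O)C(=C)[C@H](CC[C@H]32)[C@H]1OC(c1ccc(Cl)cc1)=O)=O)[O:8][CH2:7][CH:5]=[CH2:6])C>>C(c1ccc(cc1)Cl)(O[C@H]1[C@@]23C(C([C@@H]1CC[C@H]2[C@@]1([C:4]([C@H:1](CC([C@H]1C=O)(C)C)[CH2:6][CH:5]=[CH2:7])=[O:8])COC3=O)=C)=O)=O`. As drawn, the step is a Claisen rearrangement of an allyl enol ether. In the reactant, O8 joins C4 to the allyl group through C7. The enol ether double bond lies in a six-membered carbocycle. C4 is bonded to a quaternary carbon, and C1 carries a ring methylene. As drawn, C7-O8 breaks and C6-C1 forms. C4-C1 turns into a single bond, and O8-C4 becomes double. C6-C5 becomes single, and C5-C7 turns into a double bond. In the product the allyl group stands on C1, and C4 is a ketone carbon.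

The forecaster reasoned that the barrier should be that of an unactivated aliphatic rearrangement, since the allyl fragment would carry no charge-stabilising group. Alkyl substitution at C4 should slightly stabilise a polarised transition state. The forecaster pictured enolate-like character on the oxygen-bearing fragment and cation-like character on the allyl fragment. Relief at the quaternary centre might help a little as well. The forecaster argued against this that the reactant would have to adopt an organised arrangement. That arrangement should cost some energy. Weighing these points, one would expect a barrier slightly below that of the unsubstituted parent system. The transition state was expected to be early in carbon-carbon bonding and fairly advanced in carbon-oxygen cleavage. The forecaster reasoned that the forming bond C6-C1 should remain long. The forecaster thought that C7-O8 should stretch clearly. Substitution at C4 should favour slightly more dissociative character.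

OrbMol v2 (a neural network potential) gave both energies and geometries. For the energies of the step, the scale is gas-phase electronic energy, from the minimum on the reactant side. The overall step has a -11.2 kcal/mol reaction energy, from start to end of the path. The reactant has to surmount a 33.6 kcal/mol barrier. The blind guess of 28.0 kcal/mol for the barrier turned out 5.6 kcal/mol too low. The barrier rests on one initial conformer.

The bonds at the saddle point come next. Bond orders are Wiberg values, by GFN2-xTB. The two bonds that form and break show a bond order of 0.34 for C6-C1 in the transition structure and a bond order of 0.38 for C7-O8. Around C4 the structure shows a bond order of 1.42 for C4-C1 and a bond order of 1.41 for O8-C4. Within the allyl fragment stand a bond order of 1.42 for C5-C7 and a bond order of 1.52 for C6-C5.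

The distances remain. The breaking bond shows C7-O8 at 1.43 Å at the reactant end of the path and a C7-O8 distance of 1.98 Å at the saddle. The forecast of 2.00 Å for C7-O8 lay 0.02 Å too long. The new carbon-carbon bond shows C6-C1 of length 1.55 Å at the path's end and a C6-C1 distance of 2.25 Å in the transition structure. The guess of 2.32 Å for C6-C1 proved 0.07 Å too long. The potential imitates ωB97M-V in def2-TZVPD. One shift fitted to DFT on steps of this kind lowered the energy of the saddle point by three tenths of a kcal/mol.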